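In `CC(C)[C:2](=[O:9])[CH2:7][Si:8](C)(C)C`, the ketone carbon C2 carries an isopropyl group on one side and the methylene carbon C7 on the other, and its double bond runs to O9. C7 bears two hydrogens and the silicon Si8, and Si8 carries three methyl groups. The left-hand molecule is therefore a ketone with a trimethylsilyl group on the carbon next to the carbonyl carbon. The right-hand molecule is `CC(C)[C:2]([O:9][Si:8](C)(C)C)=[CH2:7]`. The step drawn here, read from left to right, is a 1,3-shift of a silyl group from carbon to oxygen.

Nothing is added and nothing is lost, so the two molecules are isomers. The silyl group stays within the one molecule and keeps its three methyl groups throughout, but it exchanges one partner: Si8-C7 breaks and Si8-O9 forms. O9 is the carbonyl oxygen of the same molecule, the atom attached to C2, which is the neighbour of C7. The carbon skeleton stays in place, and C2 remains bonded to C7, O9 and the isopropyl group, which takes no part in any bond change. In the same step, the double bond on C2 changes partner: C2-O9 drops to a single bond and C7-C2 rises to a double bond. The product is a silyl enol ether. C7 is now the methylene end of a terminal carbon-carbon double bond, bearing its two hydrogens, and O9 now bears C2 and Si8.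

Geometries from B3LYP-D3(BJ)/def2-SVP; on them electronic energies in the gas phase, barriers from the reactant at its lowest located minimum. Between B3LYP-D3(BJ)/def2-SVP and ωB97M-V/def2-TZVP this step's barrier moves by -3.6 kcal/mol: from 34.9 kcal/mol to 31.3 kcal/mol. Eight of ten of the 118 steps of its class computed alike show a move between -4.1 kcal/mol and -2.7 kcal/mol, with a median of -3.5 kcal/mol: this step lies inside that span. A next step of this class computed alike: its barrier at B3LYP-D3(BJ)/def2-SVP plus the class's median, give or take 0.8 kcal/mol, is what to expect at ωB97M-V/def2-TZVP: it held in eight of ten or more of these steps. For this step too the sum came within the allowance: 31.4 kcal/mol, 0.1 kcal/mol from its barrier at ωB97M-V/def2-TZVP; taken as it is, the barrier at B3LYP-D3(BJ)/def2-SVP misses that at ωB97M-V/def2-TZVP by 3.6 kcal/mol; this step is itself among the 118 steps counted.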